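The groups on and next to the reacting atoms can be read from the reaction as drawn: `C[S@:6](=[O:7])[CH2:3][CH2:1]c1ccc(Br)cc1>>C[S:6][OH:7].Brc1ccc([CH:1]=[CH2:3])cc1`. S6 is the sulfur of a sulfoxide: it carries a methyl group, the oxygen O7 and the methylene carbon C3, and the drawing specifies its configuration. C3 bears two hydrogens and stands between S6 and C1. C1 is a second methylene carbon, and H1 is one of its two hydrogens. The remaining substituent on C1 is a benzene ring, with bromine on the ring carbon opposite the chain. The reactant `C[S@:6](=[O:7])[CH2:3][CH2:1]c1ccc(Br)cc1` thus has a plain two-carbon chain between sulfur and ring: no further group sits on C1 or C3. No formal charge is drawn on any of the three molecules.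

The step drawn here, read from left to right, is a sulfoxide syn elimination.

The right-hand side shows two molecules in place of one. The sulfenic acid `C[S:6][OH:7]` keeps the methyl group and O7 on S6, and the former H1 now sits on O7. No configuration is drawn at its sulfur. The alkene `[CH2:3]=[CH:1]c1ccc(Br)cc1`, para-bromostyrene, keeps the ring and the bromine, and C1 and C3 are its two alkene carbons. C1 retains the ring and one hydrogen, and C3 retains its two hydrogens.

Read across the arrow, one bond forms, two break, and two change their order. H1-O7 is the new bond. The H1-C1 bond breaks, so the hydrogen passes from carbon to oxygen. The C3-S6 bond breaks as well, so the sulfur part and the carbon part separate. C1-C3 rises to a double bond, and S6-O7 drops to a single bond. All of this happens in the same step, and S6 and O7 remain bonded on both sides of the arrow. The methyl group on sulfur and the bromine on the ring stand outside the bonds that change.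

How far have the three forming and breaking bonds come at the saddle point of this path, and where does that place the step among others of its class?

A bond's progress is the share made of its change in Wiberg bond order from end to end of the path; the energies, electronic, in the gas phase, at B3LYP-D3(BJ)/def2-SVP, count from the minimum at the reactant end of the path. The barrier comes to 21.8 kcal/mol, the reaction energy to +0.7 kcal/mol. The saddle point has H1-O7 at 1.27 Å (bond order 0.43), H1-C1 at 1.36 Å (bond order 0.44) and C3-S6 at 2.32 Å (bond order 0.48). There the three forming and breaking bonds have come 49% of their way on the mean; in its class, 34 steps computed alike, the median is 50% and eight of ten lie between 49% and 52%: this step lies at the lower edge of that span, within a point of its end. Halved at the median of their reaction energies, +1.1 kcal/mol, these steps show a median of 50% at the saddle points of the half with the lower reaction energies and of 51% in the other half: within a point of each other: in this class the two halves do not part; this step is of the half with the lower reaction energies. Three classes, computed alike and ordered by their median reaction energies, each with that median and, behind it, the median of how far the bonds have come at its saddle points: 449 steps of the kind a 1,3-dipolar cycloaddition of a sulfine (a thiocarbonyl oxide) to an alkene: -32.0 kcal/mol, 37%; 195 steps of the kind a rearrangement of an isocyanide to a nitrile: -19.3 kcal/mol, 61%; this step's own class, 34 steps: +1.1 kcal/mol, 50%. Within 2 points of the median of this step's class: there lie eight of ten or more of its steps, and so much a next step of the class has to allow for. A basis as small as def2-SVP describes oxidised sulfur poorly. With the geometries unchanged, a better level, ωB97M-V/def2-TZVP, gives this step a barrier of 32.5 kcal/mol and a reaction energy of +10.4 kcal/mol. At ωB97M-V/def2-TZVP the median reaction energy for this step's class would be about +10 kcal/mol in place of +1.1 kcal/mol. At ωB97M-V/def2-TZVP the median reaction energy for the 1,3-dipolar cycloaddition of a sulfine to an alkene would be about -28 kcal/mol in place of -32.0 kcal/mol.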